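Note to self, start from the drawing: `FC(F)(F)[C:6]#[N+:9][S-:8].C1C[C:5](=[O:4])CCO1>>FC(F)(F)[C:6]1=[N:9][S:8][O:4][C:5]12CCOCC2`. On the left, C6 carries a trifluoromethyl group, and C5 carries two ring methylene groups and the carbonyl oxygen O4. As drawn, from left to right, this step is a 1,3-dipolar cycloaddition of a nitrile sulfide to a carbonyl group. This way round is one of two ways in which these two partners could add; calculation alone does not settle which way such partners take in an experiment.

The nitrile sulfide is `FC(F)(F)[C:6]#[N+:9][S-:8]`. Its chain runs from C6 through N9 to S8, with C6-N9 drawn as a triple bond, a formal plus charge on N9 and a formal minus charge on S8. The other partner is the ketone `[O:4]=[C:5]1CCOCC1`, a six-membered ring of five carbons and one oxygen, where the ring oxygen stands two methylene groups away from C5 on each side.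

The right side is one molecule, `FC(F)(F)[C:6]1=[N:9][S:8][O:4][C:5]12CCOCC2`, drawn with zero formal charges. Two new bonds appear there, C6-C5 and S8-O4, and they close a five-membered ring of C6, N9, S8, O4 and C5. None of the drawn bonds breaks outright. C6-N9 is triple on the left and double on the right, and C5-O4 drops to a single bond. C5 is a spiro centre, shared by the new ring and the six-membered ring. S8 ends up between N9 and O4.

One set of geometries, optimised at B3LYP-D3(BJ)/def2-SVP, serves both levels; the energies are electronic, in the gas phase; reaction energies are differences between the separate, relaxed molecules of the two sides. The reaction energy of this step is -23.8 kcal/mol at B3LYP-D3(BJ)/def2-SVP, -35.6 kcal/mol at ωB97M-V/def2-TZVP; that is a shift of -11.8 kcal/mol. For this class (63 counted steps), shifts run from -10.0 kcal/mol to -6.9 kcal/mol in eight cases of ten, with a median of -8.3 kcal/mol; this step is not among those counted; it lies under that span. On a further step of the class, the class's rule gives its reaction energy at ωB97M-V/def2-TZVP as the one at B3LYP-D3(BJ)/def2-SVP less 8.3 kcal/mol; the margin is 1.7 kcal/mol (how far the span above reaches from its median); such a margin covers the move from one level to the other and says nothing of the error left at the second. On this step: -23.8 kcal/mol less 8.3 kcal/mol gives -32.1 kcal/mol, where ωB97M-V/def2-TZVP gives -35.6 kcal/mol, a gap of 3.5 kcal/mol, outside the margin.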